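`CC(C)[n:5]1[n:2][c:6](C)[o:1][c:9]1=O`

Going by the drawing, an isopropyl group sits on N5 and a methyl group on C6, while C9 carries a carbonyl oxygen and is bonded to the ring oxygen O1: `CC(C)[n:5]1[n:2][c:6](C)[o:1][c:9]1=O>>CC(C)[N-:5][N+:2]#[C:6]C.O=[C:9]=[O:1]`. The step drawn here, read from left to right, is a loss of carbon dioxide from a 1,3,4-oxadiazol-2(3H)-one to a nitrile imine. The reactant, `C[c:6]1[n:2][n:5](C(C)C)[c:9](=O)[o:1]1`, is a five-membered ring with two neighbouring nitrogens, N2 and N5, and with O1 between C6 and C9. Two ring bonds break: C6-O1 and N5-C9. That opens the ring and splits it into two fragments. One fragment is C9 with its two oxygens, the carbon dioxide `O=[C:9]=[O:1]`, in which C9-O1 rises to a double bond. The other fragment is the open chain `C[C:6]#[N+:2][N-:5]C(C)C`, with the isopropyl group on N5 at one end and the methyl group on C6 at the other. In this chain, C6-N2 is drawn as a triple bond, N2 bears a formal positive charge and N5 a formal negative charge. The reactant as drawn has no formal charges, and the two charges on the chain cancel. Every structure stays as optimised in the gas phase; a solvent model changes the energy alone; every barrier here is an electronic energy at B3LYP-D3(BJ)/def2-SVP; each barrier stands above the reactant at its lowest located minimum. For this step the calculation gives a barrier of 54.9 kcal/mol in the gas phase and of 51.8 kcal/mol in a conductor-like polarizable continuum model of toluene; the shift with the change of medium is -3.1 kcal/mol. Across the 111 steps counted in this class, the shifts centre on a median of -2.1 kcal/mol, with eight of ten inside -2.8 kcal/mol to -1.4 kcal/mol; this step, itself counted, lies below that span. With a further step of the class in view, to get the barrier in the conductor-like model of toluene, take 2.1 kcal/mol off the one in the gas phase; the margin on that is 0.7 kcal/mol (so far does the span reach from its median); what the margin covers is the shift's spread among the counted steps, not a model's error. On the present step 54.9 kcal/mol less 2.1 kcal/mol comes out at 52.8 kcal/mol; the calculation in the conductor-like model of toluene gives 51.8 kcal/mol, and that leaves 1.0 kcal/mol, outside the margin; had nothing been taken off, 3.1 kcal/mol would lie between the two.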